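Begin with the groups on and next to the reacting atoms, which you can read straight off the drawing: `COc1cccc([N+:5](=[CH2:2])[C-:1](C#N)[C:7](C)=[O:6])c1>>COc1cccc([N:5]2[CH2:2][O:6][C:7](C)=[C:1]2C#N)c1`. The step drawn here, read from left to right, is a ring closure of an acyl azomethine ylide to a 4-oxazoline. What sits on N5? You find a formal positive charge, an aryl ring with a methoxy group meta to the nitrogen, a double bond to the methylene carbon C2, and a single bond to C1. And what sits on C1? It has a formal negative charge, a cyano group, and an acetyl group, whose carbonyl carbon C7 carries a methyl group and a double bond to O6. Which atoms have to meet? The drawing has a chain running C2, N5, C1, C7, O6, and its two ends are a methylene carbon and a carbonyl oxygen. The new bond C2-O6 forms between those ends. In the same step N5-C2 drops to a single bond, C7-O6 drops to a single bond, and C1-C7 rises to a double bond. What is new in the product, `COc1cccc([N:5]2[CH2:2][O:6][C:7](C)=[C:1]2C#N)c1`? You now have a five-membered ring holding one nitrogen and one oxygen, and the formal charges are gone. C2 now bears both N5 and O6, while C1 bears the cyano group and C7 the methyl group across the new double bond. Both barriers are electronic energies in the gas phase, counted from the reactant at its lowest located minimum, on geometries from B3LYP-D3(BJ)/def2-SVP. Between B3LYP/def2-SVP and B3LYP-D3(BJ)/def2-SVP this step's barrier moves by +0.1 kcal/mol: from 5.8 kcal/mol to 5.9 kcal/mol. Eight of ten of the 55 steps of its class computed alike show a move between -0.8 kcal/mol and +0.4 kcal/mol, with a median of -0.1 kcal/mol: this step lies inside that span. At -0.1 kcal/mol the class's median move adds little, so the allowance matters most; for a next step computed alike, put the B3LYP-D3(BJ)/def2-SVP barrier at the B3LYP/def2-SVP barrier plus the class's median, allowance 0.7 kcal/mol: no fewer than eight of ten counted steps lay within the allowance. By themselves this step's two barriers differ by 0.1 kcal/mol; the sum with the median, 5.7 kcal/mol, is 0.2 kcal/mol off, within the allowance; for this one step adding the median widens the miss. The 55 steps counted do not include this step.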